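Which groups sit on or next to the reacting atoms can be read off the drawing: `Fc1ccccc1[C:9]1=[C:6](C(F)(F)F)[CH2:8][C:4](=[O:5])[CH2:1]1>>[O+:5]#[C-:4].Fc1ccccc1[C:9](=[CH2:1])[C:6](C(F)(F)F)=[CH2:8]`.

The step drawn here, read from left to right, is a cheletropic loss of carbon monoxide from a cyclic ketone to a diene.

What is the starting molecule? The ketone `[O:5]=[C:4]1[CH2:1][C:9](c2ccccc2F)=[C:6](C(F)(F)F)[CH2:8]1` has a five-membered ring of carbon atoms, in the order C1, C4, C8, C6, C9. C4 is the carbonyl carbon and carries O5 through a double bond. Its ring neighbours C1 and C8 are methylene carbons.

What stands one atom further along? C1 is bonded to C9, and C8 is bonded to C6. C9 and C6 share the double bond of the ring. C9 carries a phenyl ring with a fluorine on the carbon beside its point of attachment, and C6 carries a trifluoromethyl group.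

Which bonds are lost? Two bonds break, C1-C4 and C8-C4, and both of them end at C4. No new bond joins two atoms that were unbonded in the ketone.

What do C4 and O5 become? They make up carbon monoxide, `[C-:4]#[O+:5]`, and C4-O5 rises to a triple bond, drawn with a formal negative charge on C4 and a formal positive charge on O5.

What do the four remaining carbons become? They make up the open chain of the diene `[CH2:1]=[C:9]([C:6](=[CH2:8])C(F)(F)F)c1ccccc1F`. C1-C9 rises to a double bond, C6-C8 rises to a double bond, and C9-C6 drops to a single bond. C1 and C8 are the two methylene ends of that chain.

The structures are the gas-phase ones throughout, and a solvent model is laid on them in single-point calculations; all barriers rest on electronic energies from B3LYP-D3(BJ)/def2-SVP; every barrier is taken from the reactant at its lowest located minimum.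

In a conductor-like polarizable continuum model of acetonitrile this step's barrier is 57.2 kcal/mol; in the SMD (solvation model based on density) continuum model of acetonitrile it is 59.2 kcal/mol: the change of model shifts the barrier by +2.0 kcal/mol.

Looking at all 453 counted steps of this class, the same change of model shifts the barrier by +1.3 kcal/mol in the median, and by +1.0 kcal/mol to +2.1 kcal/mol in eight of ten; this step, itself counted, lies within that span.

When a further step of the class is taken up, add 1.3 kcal/mol to its barrier in the conductor-like model of acetonitrile to estimate the one in the SMD model of acetonitrile, the margin being 0.8 kcal/mol, the farthest that the span runs from its median; no error of a continuum model is in that margin, only the spread of the shift; more than half of the median shift is margin here (0.8 kcal/mol of 1.3 kcal/mol): the direction carries to a further step, the size much less so.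

With this step's own numbers the rule reads 57.2 kcal/mol plus 1.3 kcal/mol, or 58.5 kcal/mol; the barrier computed in the SMD model of acetonitrile is 59.2 kcal/mol, so that 0.7 kcal/mol lies between the two, inside the margin; the barrier in the conductor-like model of acetonitrile, left as it is, lies 2.0 kcal/mol from the value computed in the SMD model of acetonitrile.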